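Take nothing on trust; begin with the drawing. In `CO[C:9](=O)[CH-:4]S(C)(=O)=O`, C4 carries one hydrogen, a formal negative charge and two groups: the ester group, joined through C9, and the methylsulfonyl group, joined through sulfur. In `C/[CH:3]=[CH:1]/[N+:5](=O)[O-]`, C3 and C1 share a double bond. C3 bears a methyl group and one hydrogen. C1 bears one hydrogen and the nitro group, whose nitrogen, N5, has a formal positive charge. The negative charge therefore sits between an ester and a sulfone, and the nitro group sits directly on the double bond.

The whole step as drawn is `CO[C:9](=O)[CH-:4]S(C)(=O)=O.C/[CH:3]=[CH:1]/[N+:5](=O)[O-]>>CO[C:9](=O)[C@H:4](S(C)(=O)=O)[C@@H:3](C)[CH:1]=[N+:5]([O-])[O-]`. The step drawn here, read from left to right, is a conjugate addition to a nitroalkene.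

Compare the two sides atom by atom. One bond forms, C4-C3. C3-C1 drops to a single bond. C1-N5 rises to a double bond, and the double bond from N5 to oxygen drops to a single bond. Both oxygens on N5 now have a formal negative charge, and N5 keeps its positive charge. C4 shows a neutral carbon with its hydrogen, its ester group and its sulfur still in place. The methyl group on C3 stays too. C3 and C4 each have a defined configuration in the drawn product.

A drawing carries neither distances nor energies, and those have to come from the calculation. The level is B3LYP-D3(BJ)/ma-def2-SVP (with p functions on hydrogen) in a conductor-like polarizable continuum model of dimethyl sulfoxide and the energies are given in electronic energy, unless something else is named; a barrier is counted from the complex of the two partners; the geometries were optimised in that medium too. Bond orders are Wiberg bond orders in the IAO basis.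

The bond to hold to account is C4-C3. What is the distance between C4 and C3 at the start of the stretch? 3% into the stretch of the path in which the bonds change, the electronic energy at B3LYP-D3(BJ)/ma-def2-SVP (with p functions on hydrogen) in a conductor-like polarizable continuum model of dimethyl sulfoxide stands at 0.9 kcal/mol above the complex of the two partners; C4-C3 is 2.79 Å long (bond order 0.08).

The saddle point comes next. Where does the transition state lie? The transition state lies at 42% of the stretch of the path in which the bonds change. How high is it? The calculation gives a barrier of 2.8 kcal/mol in electronic energy above the complex of the two partners at B3LYP-D3(BJ)/ma-def2-SVP (with p functions on hydrogen) in a conductor-like polarizable continuum model of dimethyl sulfoxide. Beside it stands a barrier of 7.9 kcal/mol in electronic energy above the complex of the two partners at ωB97M-V/def2-TZVP//B3LYP-D3(BJ)/ma-def2-SVP (with p functions on hydrogen) in a conductor-like polarizable continuum model of dimethyl sulfoxide.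

A sceptic asks about the bonds at that saddle point too. How far has the bond change come there? Judged by how far the bond change has come at the transition state, 30% (under 40% early, over 60% late), the transition state is early; the per cent of the stretch says where it lies on the way, which is another measure. And at what point of the stretch does C4-C3 pass the middle of its change? C4-C3 reaches half of its change at 56% of the stretch of the path in which the bonds change. The path has a single stage.

Return to C4 and C3 once more. How long is C4-C3 at the other side of the stretch? 97% into the stretch of the path in which the bonds change, the electronic energy at B3LYP-D3(BJ)/ma-def2-SVP (with p functions on hydrogen) in a conductor-like polarizable continuum model of dimethyl sulfoxide stands at 11.0 kcal/mol below the complex of the two partners; C4-C3 is 1.63 Å long (bond order 0.91). The point at 97% of that stretch is not the path's end: its energy stands 5.8 kcal/mol above the minimum at the product end of the path. The step as a whole has a reaction energy of -16.8 kcal/mol in electronic energy between the minima at the two ends of the path at B3LYP-D3(BJ)/ma-def2-SVP (with p functions on hydrogen) in a conductor-like polarizable continuum model of dimethyl sulfoxide.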